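The bonds to be broken in `COC(OC)[n:5]1[n:6][c:4](-c2ccccc2)[o:3][c:8]1=O>>COC(OC)[N-:5][N+:6]#[C:4]c1ccccc1.O=[C:8]=[O:3]` are C4-O3 and N5-C8. As drawn, from left to right, this step is a loss of carbon dioxide from a 1,3,4-oxadiazol-2(3H)-one to a nitrile imine. The reactant `COC(OC)[n:5]1[n:6][c:4](-c2ccccc2)[o:3][c:8]1=O` is a five-membered ring with the atoms N5, N6, C4, O3 and C8 in that order, closed by the bond from C8 back to N5. C8 is a carbonyl carbon, bonded to N5 and O3 and carrying the exocyclic oxygen by a double bond. C4 has O3 and N6 as ring neighbours and a phenyl group as its substituent. N6 carries no substituent and is drawn double-bonded to C4. N5 bears a dimethoxymethyl group, whose carbon holds two methoxy groups and one hydrogen. Cleaving C4-O3 and N5-C8 cuts the ring at two places and releases the fragment made of C8, O3 and the exocyclic oxygen as `O=[C:8]=[O:3]`. No new bond joins atoms that stand apart in the reactant. In the carbon dioxide, C8-O3 rises to a double bond. The second product, `COC([N-:5][N+:6]#[C:4]c1ccccc1)OC`, is an open chain of the three atoms N5, N6 and C4, whose two ends carry the substituents of the former ring. In this chain C4-N6 rises to a triple bond, N6 bears a formal positive charge and N5 bears a formal negative charge. Every structure stays as optimised in the gas phase; a solvent model changes the energy alone; all barriers rest on electronic energies from B3LYP-D3(BJ)/def2-SVP; as its zero a barrier has the reactant at its lowest located minimum. This step's barrier stands at 48.1 kcal/mol in a conductor-like polarizable continuum model of acetonitrile and at 48.7 kcal/mol in the SMD (solvation model based on density) continuum model of acetonitrile, a shift of +0.6 kcal/mol with the change of model. Looking at all 111 counted steps of this class, the shift of the barrier has +0.5 kcal/mol as its median and +0.2 kcal/mol to +0.8 kcal/mol as the span of eight in ten; this step is one of the counted; it lies within that span. Should a further step of the class come up, its barrier in the conductor-like model of acetonitrile plus 0.5 kcal/mol stands for the one in the SMD model of acetonitrile, in most cases within 0.3 kcal/mol, the farthest that the span runs from its median; such a margin leaves each model's own error aside; at 0.3 kcal/mol the margin is over half of the median's 0.5 kcal/mol: the rule says which way the barrier shifts rather than how far. For the step at hand, 48.1 kcal/mol plus 0.5 kcal/mol gives 48.6 kcal/mol; the calculation in the SMD model of acetonitrile gives 48.7 kcal/mol, a distance of 0.1 kcal/mol, inside the margin; with nothing added the gap would be 0.6 kcal/mol.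

How often such an estimate holds was counted on some computed cases of the class; for further cases it may hold less often.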